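How far does the barrier of this step depend on the kind of calculation, and what do I allow for on a next step of its type?

Begin with the groups on the reacting atoms of the drawn reaction, `NC(=O)/[CH:4]=[CH:6]/[CH:8]=[N:7]/O>>NC(=O)[CH:4]1[N:7](O)[CH:8]=[CH:6]1`. What is called its class here: steps of two public data sets, computed anew, whose bonds form, break and change in order between the same elements and in the same pattern as this one's.

Now take the reactant atom by atom. Its reacting atoms lie in an open chain, in the sequence C4, C6, C8, N7. A double bond joins C4 and C6, a single bond joins C6 and C8, and a double bond joins C8 and N7. At one end of the chain, C4 carries a primary amide group, attached through the amide carbon, and one hydrogen. At the other end, N7 carries a hydroxyl group, and the chain is therefore an oxime. Between these ends, C6 and C8 each bear one hydrogen and no other group. The atoms of the amide group stand on no bond that changes, and neither does the oxygen on N7.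

Next, compare the two drawings. C4-N7 forms, a new bond between the carbon with the amide group and the nitrogen with the hydroxyl group. C4-C6 drops to a single bond. C8-N7 drops to a single bond. C8-C6 rises to a double bond. Nothing leaves the molecule, and every hydrogen stays on its atom, so reactant and product are isomers.

What is new in the product is a four-membered ring with one nitrogen in it. C4 is now a saturated ring carbon bearing the amide group, and N7 now has two ring carbons beside its hydroxyl group. At the saddle point the reacting atoms form a ring of four atoms.

Geometries from B3LYP-D3(BJ)/def2-SVP; on them electronic energies in the gas phase, barriers from the minimum at the reactant end of the path. Between M06-2X/def2-TZVP and ωB97M-V/def2-TZVP this step's barrier moves by -1.3 kcal/mol: from 45.4 kcal/mol to 44.1 kcal/mol. Its class, 261 steps computed alike, has a median of -1.6 kcal/mol for that change, with eight of ten from -2.2 kcal/mol to -1.2 kcal/mol: this step lies inside that span. For a next step of this class computed alike: add the class's median to the barrier at M06-2X/def2-TZVP and allow for 0.6 kcal/mol: in eight of ten or more of these steps the sum lay that near the barrier at ωB97M-V/def2-TZVP. On this step itself 45.4 kcal/mol with the median added gives 43.8 kcal/mol, 0.3 kcal/mol from the 44.1 kcal/mol at ωB97M-V/def2-TZVP: within that allowance; with nothing added the two barriers lie 1.3 kcal/mol apart; this step is itself among the 261 steps counted.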